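The bonds to make and break in `Cc1cc[c:4](-[c:6]2[n:9][o:3][c:1](=O)[o:8]2)o1>>Cc1cc[c:4]([N:9]=[C:6]=[O:8])o1.O=[C:1]=[O:3]` come to me from the labels. C4-N9 forms. C4-C6 breaks. N9-O3 breaks. C1-O8 breaks. That makes one new bond and three lost ones. As drawn, from left to right, this step is a loss of carbon dioxide from a dioxazolone to an isocyanate (the Lossen type).

I go through the structures one atom at a time. The heterocycle in the reactant is five-membered. C4 belongs to the ring with the methyl group. On the left side it is bonded to C6. On the right side it is bonded to N9. So C4 changes partner. N9 stays bonded to C6, and C6 stays bonded to O8. That chain ends up as the isocyanate group on C4. C6-O8 rises to a double bond. The remaining fragment is C1 with O3 and its carbonyl oxygen. O3-C1 rises to a double bond, and carbon dioxide comes away.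

The drawing gives me the bonds, and the energies have to come from the calculation. How high is the saddle point? How far does that number differ from level to level? What does the reaction energy come to at each level?

The saddle point and the minima on both sides were optimised at B3LYP-D3(BJ)/def2-SVP. Every other level is a single point on those geometries. For all that comes next, energies are given in electronic energy at B3LYP-D3(BJ)/def2-SVP in the gas phase, unless something else is named, and a barrier is counted from the reactant at its lowest located minimum.

I take the shifts before the barriers, one level at a time. Two levels keep the name of the geometry's level and swap the basis set. In electronic energy in the gas phase, the change from B3LYP-D3(BJ)/def2-SVP to B3LYP-D3(BJ)/6-31G(d)//B3LYP-D3(BJ)/def2-SVP lowers the barrier, counted from the reactant at its lowest located minimum, by 1.4 kcal/mol. Next, in electronic energy in the gas phase, the change from B3LYP-D3(BJ)/def2-SVP to B3LYP-D3(BJ)/def2-TZVP//B3LYP-D3(BJ)/def2-SVP lowers the barrier, counted from the reactant at its lowest located minimum, by 3.9 kcal/mol. Two levels carry another name. Here, in electronic energy in the gas phase, the change from B3LYP-D3(BJ)/def2-SVP to M06-2X/6-31G(d)//B3LYP-D3(BJ)/def2-SVP raises the barrier, counted from the reactant at its lowest located minimum, by 10.7 kcal/mol. Then, in electronic energy in the gas phase, the change from B3LYP-D3(BJ)/def2-SVP to PBE0-D3(BJ)/def2-TZVP//B3LYP-D3(BJ)/def2-SVP raises the barrier, counted from the reactant at its lowest located minimum, by 4.3 kcal/mol.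

Now I want the barriers themselves, in the same order. The geometry's own level gives me a barrier in electronic energy above the reactant at its lowest located minimum at B3LYP-D3(BJ)/def2-SVP in the gas phase that comes to 39.6 kcal/mol. Next I write down a barrier in electronic energy above the reactant at its lowest located minimum at B3LYP-D3(BJ)/6-31G(d)//B3LYP-D3(BJ)/def2-SVP in the gas phase that comes to 38.3 kcal/mol. The list goes on with a barrier in electronic energy above the reactant at its lowest located minimum at B3LYP-D3(BJ)/def2-TZVP//B3LYP-D3(BJ)/def2-SVP in the gas phase that comes to 35.8 kcal/mol. Then I note a barrier in electronic energy above the reactant at its lowest located minimum at M06-2X/6-31G(d)//B3LYP-D3(BJ)/def2-SVP in the gas phase that comes to 50.3 kcal/mol. The list closes with a barrier in electronic energy above the reactant at its lowest located minimum at PBE0-D3(BJ)/def2-TZVP//B3LYP-D3(BJ)/def2-SVP in the gas phase that comes to 44.0 kcal/mol.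

One question is still open, and it concerns the two ends of the step. I start again from the geometry's own level, with a -42.1 kcal/mol reaction energy in electronic energy between the separate, relaxed molecules of the two sides at B3LYP-D3(BJ)/def2-SVP in the gas phase. Next I write down a -36.7 kcal/mol reaction energy in electronic energy between the separate, relaxed molecules of the two sides at B3LYP-D3(BJ)/6-31G(d)//B3LYP-D3(BJ)/def2-SVP in the gas phase. The list goes on with a -45.3 kcal/mol reaction energy in electronic energy between the separate, relaxed molecules of the two sides at B3LYP-D3(BJ)/def2-TZVP//B3LYP-D3(BJ)/def2-SVP in the gas phase. Then I note a -33.7 kcal/mol reaction energy in electronic energy between the separate, relaxed molecules of the two sides at M06-2X/6-31G(d)//B3LYP-D3(BJ)/def2-SVP in the gas phase. The list closes with a -37.4 kcal/mol reaction energy in electronic energy between the separate, relaxed molecules of the two sides at PBE0-D3(BJ)/def2-TZVP//B3LYP-D3(BJ)/def2-SVP in the gas phase.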